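The forecaster's first thought, seeing the two structures side by side, was that a four-membered arrangement of reacting atoms would be a costly way to move a hydrogen. It reasoned that the hydrogen would have to cross the ring with poor orbital overlap. It argued that the vinylic bond to hydrogen would be costly to break. The forecaster thought that neither carbon would be a willing partner for the other, and it reasoned that the oxygens already standing on the carbonyl carbon would blunt its appetite for a new bond. It expected the product to offer no energetic reward. The forecaster concluded that the climb would be a severe one. For the geometry, the forecaster pictured the old bond to hydrogen as stretched and the new one to oxygen as still long, and it judged that making and breaking would both be under way with the hydrogen not yet delivered. The saddle point should then sit midway along the path, and the forecaster called it central.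

Let us put the drawing on the board before we bring in any number. The reaction is `O=C(O)O[C:2](O)=[O:9].C=[CH2:7]>>C=[CH:7][C:2](O)(OC(=O)O)[OH:9]`, and partner A is `C=[CH2:7]`, which bears H7 and C7, and partner B is `O=C(O)O[C:2](=[O:9])O`, which bears C2 and O9. We read the changes off the structures. C2-C7 forms, and O9-H7 forms. C7-H7 breaks. The carbon-carbon double bond of partner A stays as drawn and ends up as the vinyl group on C2. C2 carries two hydroxyl groups in the product, next to the oxygen that links it to the remaining carbonic acid unit. At the transition state the reacting atoms C2, C7, H7 and O9 form a ring of four atoms.

How high is the climb? Our convention comes in here: what follows is electronic energy at ωB97M-V/def2-TZVP on geometries from B3LYP-D3(BJ)/def2-SVP in the gas phase wherever nothing else is named, with each barrier counted from the separated molecules. We ask the calculation for the height, and with the saddle point and the minima on both sides kept as optimised at B3LYP-D3(BJ)/def2-SVP, the barrier in electronic energy above the separated molecules in the gas phase comes to 71.2 kcal/mol at B3LYP-D3(BJ)/def2-SVP, 73.6 kcal/mol at M06-2X/def2-TZVP and 73.7 kcal/mol at ωB97M-V/def2-TZVP. On that height, the blind forecast of 65.0 kcal/mol for the barrier in electronic energy above the separated molecules at ωB97M-V/def2-TZVP//B3LYP-D3(BJ)/def2-SVP in the gas phase came out 8.7 kcal/mol too low.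

Now we turn to the hydrogen, which travels from carbon to oxygen. We begin with the bond it leaves. In partner A the optimised structure has C7-H7 at 1.09 Å at the reactant end of the path, and the saddle point shows C7-H7 at 1.36 Å at the transition state. The forecast of 1.48 Å for C7-H7 came out 0.12 Å too long, which counts as a hit. Where does the hydrogen stand with respect to its new partner? The same geometry places O9-H7 at 1.31 Å, on the way to O9-H7 at 0.97 Å at the product end of the path. For this distance, the blind forecast of 1.25 Å for O9-H7 at the transition state came out 0.06 Å too short, which counts as a hit. The carbon-carbon contact completes the ring: we find C2-C7 at 1.95 Å, against C2-C7 at 1.52 Å at the product end of the path.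

What moves at the top of the path? The saddle point has a single imaginary frequency of 2087i cm-1. Within that motion, of the stretching of the three forming and breaking bonds in the imaginary mode, C7-H7 makes up 55%, and of the stretching of the three forming and breaking bonds in the imaginary mode, O9-H7 makes up 44%.

The remaining question is how far along the whole event stands at the top. A word on bookkeeping: charges are IAO charges and bond orders are Wiberg bond orders in the IAO basis, at B3LYP-D3(BJ)/def2-SVP. Bond by bond, C7-H7 has covered 61% of the way to its product bond order at the transition state, and C2-C7 has covered 44% of the way to its product bond order. For the bond to oxygen, O9-H7 has covered 33% of the way to its product bond order. Over the set, on average the three forming and breaking bonds stand at 46% of their change in bond order. As to where the saddle point lies, the blind forecast that the transition state would be central holds: the saddle point is central.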